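`O=[C:5]=[CH:1]Cl.CC(C)[C:9](C)=[C:4]=O`

The bonds to be made are C1-C4 and C5-C9, while C1-C5 and C9-C4 each drop to a single bond, in `O=[C:5]=[CH:1]Cl.CC(C)[C:9](C)=[C:4]=O>>CC(C)[C@@:9]1(C)[C:5](=O)[C@H:1](Cl)[C:4]1=O`.

As drawn, from left to right, this step is a [2+2] cycloaddition of two ketenes to a cyclobutane-1,3-dione.

What are the two molecules? `O=[C:5]=[CH:1]Cl` is chloroketene: C5 carries the oxygen and is doubly bonded to C1, and C1 bears one hydrogen and one chlorine. `C[C:9](=[C:4]=O)C(C)C` is the partner ketene: C4 carries the oxygen and is doubly bonded to C9, and C9 bears a methyl group and an isopropyl group.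

Which atom meets which? C1, the carbon bearing chlorine, bonds to C4, the oxygen-bearing carbon of the partner. C5, the oxygen-bearing carbon of chloroketene, bonds to C9, the carbon with the two alkyl groups.

What is new in the product? `CC(C)[C@:9]1(C)[C:4](=O)[C@@H:1](Cl)[C:5]1=O` has a four-membered carbon ring, in which the ketone carbons C4 and C5 stand across the ring from each other. C1 and C9 are the two other ring atoms, and both are stereocentres as drawn.

Electronic energies in the gas phase, barriers from the separated molecules; both levels on geometries from B3LYP-D3(BJ)/def2-SVP.

This step's barrier reads 24.8 kcal/mol at M06-2X/def2-TZVP and 24.6 kcal/mol at ωB97M-V/def2-TZVP, a move by -0.2 kcal/mol. The 50 steps of its class computed alike show -0.5 kcal/mol in the median for that change, eight of ten between -1.4 kcal/mol and +0.1 kcal/mol: this step lies inside that span. A small median move, -0.5 kcal/mol: the allowance is what to mind; the barrier at ωB97M-V/def2-TZVP of a next step computed alike is estimated by its barrier at M06-2X/def2-TZVP with the class's median added, give or take 0.9 kcal/mol: the sum lay that near in eight of ten or more of the steps counted. With nothing added this step's barriers at M06-2X/def2-TZVP and at ωB97M-V/def2-TZVP lie 0.2 kcal/mol apart; the sum with the median, 24.3 kcal/mol, is 0.3 kcal/mol off, within the allowance; here the barrier at M06-2X/def2-TZVP taken as it is lies nearer than the sum. This step is one of the 50 steps counted.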